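What does the step drawn here make and break between its labelled atoms, and what stands at those atoms on each side?

Read from the left side of `O=[S@:9](c1c(F)c(F)c(F)c(F)c1F)[O:8][CH2:1][CH:2]=[CH2:7]>>O=[S@@:9](c1c(F)c(F)c(F)c(F)c1F)([CH2:7][CH:2]=[CH2:1])=[O:8]`, sulfur S9 bears a pentafluorophenyl ring, one doubly bonded oxygen and O8, and O8 bears C1, the methylene end of an allyl group. As drawn, from left to right, this step is a [2,3] rearrangement of an allyl sulfinate to an allyl sulfone.

In the reactant, S9 has three neighbours, and no formal charge is drawn on any atom. The ring carbon bonded to S9 carries no fluorine, and each of the other five ring carbons carries one. The allyl chain runs from O8 through C1 and C2 to C7. C1 has two hydrogens and single bonds to O8 and C2. C2 has one hydrogen and a double bond to C7. C7 is a terminal methylene carbon with no bond to sulfur.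

The product is a sulfone, and its S9 has four neighbours: the pentafluorophenyl ring, two doubly bonded oxygens, one of them O8, and C7. The new bond is C7-S9, and C1-O8 is lost. C2-C1 rises to a double bond, which makes C1 the terminal methylene carbon of the product. C7-C2 drops to a single bond, and C7 keeps its two hydrogens. O8-S9 rises to a double bond, and O8 ends with sulfur as its only neighbour. At the transition state, the reacting atoms S9, O8, C1, C2 and C7 form a ring of five atoms.

A reaction energy is the difference between the reactant and the product, each at its lowest located minimum; both levels are run on one set of geometries, from B3LYP-D3(BJ)/def2-SVP; all energies are electronic energies in the gas phase. This step's reaction energy reads -6.2 kcal/mol at M06-2X/def2-TZVP and -8.8 kcal/mol at ωB97M-V/def2-TZVP: a shift of -2.6 kcal/mol. Over 97 counted steps of this class, the same change of level shifts the reaction energy by -2.1 kcal/mol in the median, by -2.4 kcal/mol to -1.8 kcal/mol in eight of ten; this step is among those counted and lies under that span. As to a further step of the class, the class's rule gives that step's reaction energy at ωB97M-V/def2-TZVP as the one at M06-2X/def2-TZVP less 2.1 kcal/mol, give or take 0.3 kcal/mol (how far that span reaches from its median); what the margin covers is the shift's spread among the counted steps, not the error of either level. This step by the rule: -6.2 kcal/mol less 2.1 kcal/mol comes to -8.3 kcal/mol; at ωB97M-V/def2-TZVP the calculation gives -8.8 kcal/mol, 0.5 kcal/mol away, outside the margin.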